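A sceptic starts with the drawing, where nothing has to be taken on trust: `N#C[C:1]1=[C:6](c2ccc(C(F)(F)F)cc2)[C@@H:5]2O[C@H:2]1[CH:3]=[CH:8]2>>N#C[c:1]1[c:6](-c2ccc(C(F)(F)F)cc2)[cH:5]o[cH:2]1.[CH:8]#[CH:3]`. C2 and C5 are the two bridgehead carbons. Each carries one hydrogen, and the ring oxygen joins them. Next to C2 stands C1, which bears the cyano group. Next to C5 stands C6, which bears a phenyl ring with a trifluoromethyl group on it. C3 and C8 carry hydrogen alone and are joined by a double bond. Two bonds break, C5-C8 and C2-C3, so C3 and C8 leave as `C#C` and `N#Cc1cocc1-c1ccc(C(F)(F)F)cc1` remains. As drawn, from left to right, this step is a retro-Diels-Alder loss of an alkyne from a 7-oxanorbornadiene to a furan.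

What has to be known next? How high does the saddle point lie above the reactant, how far apart do the two sides end up, and how much do those numbers depend on the level? The saddle point and the minima on both sides were optimised at B3LYP-D3(BJ)/def2-SVP, and each other level here is a single point on those geometries. From here on, unless something else is named, an energy here is an electronic energy at B3LYP-D3(BJ)/def2-SVP in the gas phase, and a barrier is counted from the reactant at its lowest located minimum. The geometry's own level gives a barrier of 39.4 kcal/mol in electronic energy above the reactant at its lowest located minimum at B3LYP-D3(BJ)/def2-SVP in the gas phase. Between the two sides, the calculation has a reaction energy of 19.2 kcal/mol in electronic energy between the separate, relaxed molecules of the two sides at B3LYP-D3(BJ)/def2-SVP in the gas phase.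

What happens if the functional stays and the basis set is exchanged? Single points give a barrier of 37.7 kcal/mol in electronic energy above the reactant at its lowest located minimum at B3LYP-D3(BJ)/def2-TZVP//B3LYP-D3(BJ)/def2-SVP in the gas phase. For the two sides there is a reaction energy of 14.9 kcal/mol in electronic energy between the separate, relaxed molecules of the two sides at B3LYP-D3(BJ)/def2-TZVP//B3LYP-D3(BJ)/def2-SVP in the gas phase. In electronic energy in the gas phase, the change from B3LYP-D3(BJ)/def2-SVP to B3LYP-D3(BJ)/def2-TZVP//B3LYP-D3(BJ)/def2-SVP lowers the barrier, counted from the reactant at its lowest located minimum, by 1.7 kcal/mol.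

And if that basis set stays and the functional is exchanged? Now the step has a barrier of 43.9 kcal/mol in electronic energy above the reactant at its lowest located minimum at PBE0-D3(BJ)/def2-TZVP//B3LYP-D3(BJ)/def2-SVP in the gas phase. The two sides stand at a reaction energy of 25.2 kcal/mol in electronic energy between the separate, relaxed molecules of the two sides at PBE0-D3(BJ)/def2-TZVP//B3LYP-D3(BJ)/def2-SVP in the gas phase. In electronic energy in the gas phase, the change from B3LYP-D3(BJ)/def2-SVP to PBE0-D3(BJ)/def2-TZVP//B3LYP-D3(BJ)/def2-SVP raises the barrier, counted from the reactant at its lowest located minimum, by 4.5 kcal/mol.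

One level remains, with another functional and another basis set on the same geometries, and the same questions apply to it. Its single points give a barrier of 44.4 kcal/mol in electronic energy above the reactant at its lowest located minimum at ωB97X-D/6-311+G(d,p)//B3LYP-D3(BJ)/def2-SVP in the gas phase. The two sides come to a reaction energy of 19.6 kcal/mol in electronic energy between the separate, relaxed molecules of the two sides at ωB97X-D/6-311+G(d,p)//B3LYP-D3(BJ)/def2-SVP in the gas phase. In electronic energy in the gas phase, the change from B3LYP-D3(BJ)/def2-SVP to ωB97X-D/6-311+G(d,p)//B3LYP-D3(BJ)/def2-SVP raises the barrier, counted from the reactant at its lowest located minimum, by 5.0 kcal/mol.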